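`CO[C:7]([O:6][CH2:9][C:1](c1ccccc1)=[CH2:2])=[S:4]>>CO[C:7](=[O:6])[S:4][CH2:2][C:1](c1ccccc1)=[CH2:9]`

`CO[C:7]([O:6][CH2:9][C:1](c1ccco1)=[CH2:2])=[S:4]>>CO[C:7](=[O:6])[S:4][CH2:2][C:1](c1ccco1)=[CH2:9]`

Taken from left to right as drawn, the one reaction is a [3,3] rearrangement of an O-allylic thiono compound to the S-allylic thiolo compound, drawn as one step and so is the other.

The one change between the two structures is the group on C1: a phenyl group in the phenyl member, a 2-furyl group in the 2-furyl member. On the left-hand side of each reaction stands one molecule. In it C7 bears a methoxy group, a double bond to S4 and a single bond to O6; O6 is joined to the methylene carbon C9, C9 is joined to C1, and C1 is double-bonded to the terminal methylene carbon C2. On the right-hand side stands one molecule of the same atoms, in which S4 is joined to C2, C2 to C1, and C9 is the terminal methylene carbon. In both members the new bond is S4-C2, and O6-C9 is lost. C7-O6 rises to a double bond, as does C9-C1; S4-C7 drops to a single bond, as does C1-C2. The varied group stands on C1 on both sides. C1 is itself an atom whose bonds change, through C9-C1 and C1-C2, and it lies next to C2 and C9, the carbons of the bonds that form and break. S4 and O6 lie further off.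

Neither the kind of energy nor the level changes: each number is an electronic reaction energy at B3LYP-D3(BJ)/def2-SVP; reactants and products keep their gas-phase structures, and the solvent model is applied to these in a single-point calculation; right-hand side less left-hand side, taken between the reactant and the product, each at its lowest located minimum: that is either member's reaction energy; which member has the lower, that is the more negative, reaction energy is said only for differences above 1.0 kcal/mol. In the gas phase the reaction energy of the phenyl member is -15.0 kcal/mol and that of the 2-furyl member -16.4 kcal/mol; the 2-furyl member's reaction energy is the lower of the two, by 1.4 kcal/mol. Taken in a conductor-like polarizable continuum model of toluene, the reaction energy is -14.7 kcal/mol in the phenyl member's case and -16.3 kcal/mol in the 2-furyl member's; the 2-furyl member's reaction energy is the lower of the two, by 1.6 kcal/mol. Subtracting the phenyl member's reaction energy from the 2-furyl member's gives the energy of a formal exchange: the 2-furyl member's reaction forwards, the phenyl member's backwards. The phenyl member's reaction energy shifts by +0.3 kcal/mol between the gas phase and the conductor-like model of toluene; the 2-furyl member's shifts by +0.1 kcal/mol; that takes the difference from -1.4 kcal/mol to -1.6 kcal/mol: a change of 0.2 kcal/mol. For this class the count runs over 143 pairs, which draw on 121 reactions: the median shift of a reaction energy is 0.2 kcal/mol in size, the median change of a difference 0.2 kcal/mol; eight in ten differences change by 0.3 kcal/mol or less; 64 pairs can be ranked in the gas phase, and in the conductor-like model of toluene the ranking is unchanged in 57, reversed in none and lost, as too close, in 7; this pair is part of that count. If the pair is a new one of this class, carry the difference in the gas phase over unchanged; eight times out of ten the difference in the conductor-like model of toluene lies within 0.3 kcal/mol of that; of the 64 ranked pairs the ranking survives in 57; in this class one reaction energy alone shifts no more than a difference changes: 0.2 kcal/mol against 0.2 kcal/mol in the median; the accuracy of the continuum model is not what these counts test. In this pair the difference changes by 0.2 kcal/mol, within the rule's 0.3 kcal/mol; the ranking is the same both times: the 2-furyl member lies lower in the gas phase and in the conductor-like model of toluene.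

How often such an estimate holds was counted on some computed cases of the class; for further cases it may hold less often.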